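The fluoro member: `O=[C:2]([CH:9]=[N+:7]=[N-:1])[CH2:8]CF>>[N:1]#[N:7].O=[C:2]=[CH:9][CH2:8]CF`

The 4-cyanophenyl member: `N#Cc1ccc(C[CH2:8][C:2](=O)[CH:9]=[N+:7]=[N-:1])cc1>>N#Cc1ccc(C[CH2:8][CH:9]=[C:2]=O)cc1.[N:7]#[N:1]`

The two reactions shown share their class: either one, taken from left to right as drawn, is a Wolff rearrangement.

Same in both reactions: C2 is a carbonyl carbon bonded to C8, a methylene carbon, and to C9, a diazo carbon that bears one hydrogen and the chain N7-N1, with a formal plus on N7 and a formal minus on N1. The left-hand side of each is that single diazo ketone. The right-hand side of each is two molecules: dinitrogen, made of N7 and N1, and a ketene, with C2 keeping its oxygen and C9 now joined to C2 and C8. Bonds, told once for both members: C8-C9 forms, C8-C2 breaks and C9-N7 breaks. C2-C9 is drawn single on the left and rises to a double bond on the right; N7-N1 is drawn double on the left and triple on the right. The one changed group is the fluoro group of the fluoro member and the 4-cyanophenyl group of the 4-cyanophenyl member. It stands on none of the atoms whose bonds change: on each side it sits on the unlabelled methylene carbon next to C8, two bonds from C8. In the 4-cyanophenyl member, the ring carbon opposite the cyano group is the one bonded to that methylene carbon.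

What is compared throughout is the electronic reaction energy at B3LYP-D3(BJ)/def2-SVP; both reaction energies are defined alike: the difference between the separate, relaxed molecules of the two sides, with the left-hand side subtracted; which member has the lower, that is the more negative, reaction energy is said only for differences above 1.0 kcal/mol; the same structures, those optimised in the gas phase, are used in both media.

For the reaction energy in the gas phase the calculation returns -21.6 kcal/mol for the fluoro member and -20.5 kcal/mol for the 4-cyanophenyl member, so that the fluoro member lies 1.1 kcal/mol lower.

Taken in a conductor-like polarizable continuum model of acetonitrile, the reaction energy is -19.3 kcal/mol in the fluoro member's case and -18.6 kcal/mol in the 4-cyanophenyl member's; with a difference of 0.7 kcal/mol no lower member is named.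

The 4-cyanophenyl member's reaction energy less the fluoro member's equals the energy of an exchange on paper, in which the 4-cyanophenyl member's reaction runs forwards and the fluoro member's backwards.

As the medium changes, the fluoro member's reaction energy shifts by +2.3 kcal/mol, the 4-cyanophenyl member's by +1.9 kcal/mol: the difference goes from +1.1 kcal/mol to +0.7 kcal/mol, a change of 0.4 kcal/mol.

In this class, where 135 pairs of 108 reactions are counted, by size, reaction energies shift by 2.5 kcal/mol in the median and differences change by 0.6 kcal/mol; eight in ten differences change by no more than 1.0 kcal/mol; 63 pairs can be ranked in the gas phase, and in the conductor-like model of acetonitrile the ranking is unchanged in 50, reversed in none and lost, as too close, in 13; this pair was itself counted.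

For a pair of the class that was not counted, take the difference as it stands in the gas phase and use that value in the conductor-like model of acetonitrile: eight pairs out of ten stay within 1.0 kcal/mol; of the 63 ranked pairs the ranking survives in 50; the 0.6 kcal/mol of a difference compares with 2.5 kcal/mol for a reaction energy on its own: at least double; what is measured is the change of medium, not the error of the continuum model.

This pair's own difference changes by 0.4 kcal/mol between the two settings, within the rule's 1.0 kcal/mol; the ranking that can be given in the gas phase, with the fluoro member lower, is too close to call in the conductor-like model of acetonitrile.

How often such an estimate holds was counted on some computed cases of the class; for further cases it may hold less often.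

On the same geometries the more reliable ωB97M-V/def2-TZVP gives gas-phase reaction energies of -33.5 kcal/mol for the fluoro member and -31.6 kcal/mol for the 4-cyanophenyl member.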